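`C[N+:4]([B-:7](F)(F)[CH2:1][C:5](c1ccc(Cl)cc1)=[CH2:9])=[CH2:2]`

The bond C9-C2 has to form and the bond C1-B7 has to break in this reaction: `C[N+:4]([B-:7](F)(F)[CH2:1][C:5](c1ccc(Cl)cc1)=[CH2:9])=[CH2:2]>>C[N:4]([B:7](F)F)[CH2:2][CH2:9][C:5](c1ccc(Cl)cc1)=[CH2:1]`. As drawn, from left to right, this step is a transfer of the allyl group from boron to the imine carbon within the adduct of an allylborane with an imine, over a ring of six, giving an aminoborane.

The drawing asks for more than those two changes. C9-C5 drops to a single bond, C5-C1 rises to a double bond, and N4-C2 drops to a single bond. In the reactant N4 carries a formal plus charge and B7 a formal minus charge; the product shows neither.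

Which groups sit on the reacting atoms? C5, the middle carbon of the allyl unit, bears the chlorophenyl ring. B7 bears two fluorines and N4 a methyl group. C9 and C2 are both methylene ends, and C1 is the methylene group between B7 and C5.

How long are the two key bonds at the saddle point? The six reacting atoms, C1, C5, C9, C2, N4 and B7, lie in a boat there, and the optimised structure has C9-C2 at 2.09 Å and C1-B7 at 1.84 Å at the transition state. For comparison, the structures on either side have C9-C2 at 1.54 Å at the product end of the path and C1-B7 at 1.63 Å at the reactant end of the path.

How far has each bond come? Bond orders are Wiberg bond orders in the IAO basis and charges are IAO charges, at B3LYP-D3(BJ)/def2-SVP. The saddle point has a C9-C2 bond order of 0.46 at the transition state and a C1-B7 bond order of 0.58. C9-C2 has made 47% of its change in bond order, and C1-B7 has made 33% of its change in bond order.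

Where, then, does this point lie between reactant and product? On average the two forming and breaking bonds stand at 40% of their change in bond order, and the transition state is central. Along the path the bonds change in one stage.

What of the other bonds in the ring? Across C5 the saddle point has a C5-C1 bond order of 1.29 at the transition state and a C9-C5 bond order of 1.38. On the nitrogen side it has an N4-C2 bond order of 1.40 and a B7-N4 bond order of 0.87.

Does charge gather on the two carbons of the new bond? C2 has a charge of -0.05 e on C2 at the reactant end of the path and a charge of -0.09 e on C2 at the transition state. C9 has a charge of -0.34 e on C9 at the reactant end of the path and a charge of -0.33 e on C9 at the transition state.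

How high is the saddle point, and where does the step end? The level is ωB97M-V/def2-TZVP//B3LYP-D3(BJ)/def2-SVP in the gas phase, the energies are given in electronic energy and a barrier is counted from the reactant at its lowest located minimum, unless something else is named. Level after level on the same structures (the saddle point and the minima on both sides, from B3LYP-D3(BJ)/def2-SVP), the barrier in electronic energy above the reactant at its lowest located minimum in the gas phase reads 11.6 kcal/mol at B3LYP-D3(BJ)/def2-SVP, 11.0 kcal/mol at B3LYP-D3(BJ)/6-31G(d), 13.9 kcal/mol at M06-2X/6-31G(d), 15.7 kcal/mol at ωB97X-D/def2-TZVP and 16.5 kcal/mol at ωB97M-V/def2-TZVP. The step closes with a -24.3 kcal/mol reaction energy at ωB97M-V/def2-TZVP//B3LYP-D3(BJ)/def2-SVP in the gas phase, in electronic energy, between the reactant and the product, each at its lowest located minimum.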